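Class, look at this reaction with me: `C[C:8](=[O:9])[CH:1]=[C:10]=[O:5].Clc1cccc([C:4]#[CH:3])c1>>C[c:8]1[o:9][cH:3][c:4](-c2cccc(Cl)c2)[c:10](=[O:5])[cH:1]1`. The forecaster thought that the ketene carbon C10 would be strongly electrophilic.

Before you follow that thought, read the drawing. On the left, C8 carries a methyl group and the carbonyl oxygen O9. C8 is joined to C1, and C1 is joined to the ketene carbon C10, which bears O5. In the alkyne, C4 carries the chlorinated aryl ring and C3 is the terminal carbon. Which bonds must form? There are two, O9-C3 and C10-C4. The product is drawn with a six-membered ring. As drawn, from left to right, this step is a [4+2] cycloaddition of an alpha-oxoketene with an alkyne to a 4H-pyran-4-one. Partner A is `C[C:8](=[O:9])[CH:1]=[C:10]=[O:5]`, which bears C1, O5, C8, O9 and C10, and partner B is `[CH:3]#[C:4]c1cccc(Cl)c1`, which bears C3 and C4.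

What should follow from an electrophilic C10? The forecaster reasoned that the alkyne would act as the nucleophile, with C4 attacking C10. The forecaster argued that the oxygen is a weak nucleophile and that its bond to C3 would close late. The carbon-carbon bond should then be well advanced at the transition state, and the carbon-oxygen bond should be only beginning. You would therefore look for a clearly shorter carbon-carbon contact and a long carbon-oxygen contact. The forecaster reasoned that one advanced bond and one long bond would put the geometry between reactant and product. The forecaster concluded that the transition state would be central. And how high should the barrier be? The forecaster reasoned that alkynes are poorer partners than alkenes, and it expected the reorganization of the ketene to cost some energy.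

Now turn to the calculation. Along the path the bonds change in one stage, and the saddle point carries a single imaginary frequency of 447i cm-1. Take the carbon-carbon contact: the optimised structure has C10-C4 measuring 2.21 Å at the transition state. The forecast of 2.10 Å for C10-C4 was 0.11 Å too short, which counts as a hit. And the carbon-oxygen contact? Here the same structure has O9-C3 measuring 2.06 Å. The forecast of 2.70 Å for O9-C3 was 0.64 Å too long. For comparison, the closed ring has C10-C4 measuring 1.49 Å at the product end of the path and O9-C3 measuring 1.35 Å.

Lengths are one yardstick, and here is a second: by bond order is meant the Wiberg bond order in the IAO basis, by charge the IAO charge, at B3LYP-D3(BJ)/def2-SVP. The saddle point has O9-C3 with a bond order of 0.27 at the transition state and C10-C4 with a bond order of 0.26. What does that come to as progress? O9-C3 has covered 24% of the way to its product bond order, and C10-C4 has covered 25% of the way to its product bond order. The two forming bonds have made 24% of their change in bond order on average. The blind forecast that the transition state would be central does not hold: this is an early transition state. Now watch the motion across the saddle: C10-C4 makes up 68% of the stretching of the two forming bonds in the imaginary mode, and O9-C3 makes up 32% of the stretching of the two forming bonds in the imaginary mode. Charge moves between the molecules as well: partner B has given up 0.06 e of charge at the transition state, and partner A has taken up 0.06 e of charge at the transition state.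

That leaves the energy. Here is its convention: barriers are counted from the separated molecules; unless something else is named they are given in electronic energy, in the gas phase, at ωB97M-V/def2-TZVP//B3LYP-D3(BJ)/def2-SVP. The whole step comes with a -55.8 kcal/mol reaction energy in electronic energy between the separate, relaxed molecules of the two sides at ωB97M-V/def2-TZVP//B3LYP-D3(BJ)/def2-SVP in the gas phase. What does the climb consist of? The electronic distortion energy of partner A at B3LYP-D3(BJ)/def2-SVP in the gas phase, 14.8 kcal/mol, is larger than that of partner B, 12.2 kcal/mol. Against these two costs stands an electronic interaction energy of -10.3 kcal/mol between the two distorted partners at the transition state at B3LYP-D3(BJ)/def2-SVP in the gas phase. The 14.8 kcal/mol of electronic energy to distort partner A, the 12.2 kcal/mol of electronic energy to distort partner B and the electronic interaction energy of -10.3 kcal/mol between them add up to the barrier of 16.7 kcal/mol in electronic energy above the separated molecules at B3LYP-D3(BJ)/def2-SVP in the gas phase. For the height of the step, the calculation arrives at a barrier of 24.7 kcal/mol in electronic energy above the separated molecules at ωB97M-V/def2-TZVP//B3LYP-D3(BJ)/def2-SVP in the gas phase. The blind forecast of 24.0 kcal/mol for the barrier in electronic energy above the separated molecules at ωB97M-V/def2-TZVP//B3LYP-D3(BJ)/def2-SVP in the gas phase was 0.7 kcal/mol too low, which counts as a hit.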